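One starting structure, `CC(C)O[CH2:3][C:7][O:6]C`, stands at the head of both paths. C7 carries the methoxy oxygen O6, is bonded to C3 on its other side and has no hydrogen of its own; C3 carries the isopropoxy oxygen and two hydrogens, one of them named H3. One hydrogen moves from one carbon to its neighbour. The change on the E-alkene path is drawn as `CC(C)O[CH2:3][C:7][O:6]C>>CC(C)O/[CH:3]=[CH:7]/[O:6]C`, and the change on the Z-alkene path as `CC(C)O[CH2:3][C:7][O:6]C>>CC(C)O/[CH:3]=[CH:7]\[O:6]C`. Each path does this: H3-C7 forms, H3-C3 breaks, and C3-C7 rises to a double bond. What differs is the name of the alkene at the end of the path, `CO/C=C/OC(C)C` on the E-alkene path and `CO/C=C\OC(C)C` on the Z-alkene path.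

That leaves several things open. How far has H3 moved at each transition state, and does the balance between its two bonds differ from one path to the other? What barrier does each path have? How is charge shared between C3 and C7 at each saddle point?

For the terms used below, by bond order is meant the Wiberg bond order in the IAO basis, by charge the IAO charge, at B3LYP-D3(BJ)/def2-SVP. Take the E-alkene path. Its saddle point has H3-C7 at 1.35 Å and H3-C3 at 1.34 Å at the E-alkene transition state, and H3-C3 and H3-C7 are about equally far along at the E-alkene transition state. Now the Z-alkene path, with its two bonds to H3. Here H3-C3 at the Z-alkene transition state, 1.32 Å, is shorter than H3-C7, 1.38 Å. Where does each saddle point lie along its path? The transition state is central in both paths. Set beside each other, the two paths are about the same in the H3-C3 distance and the charge on H3, all at the transition state.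

Next comes the height of each path. Unless something else is named, barriers are counted from the reactant at its lowest located minimum and given in electronic energy, in the gas phase, at ωB97M-V/def2-TZVP//B3LYP-D3(BJ)/def2-SVP. Between the two alkenes, going from the Z-alkene path to the E-alkene path raises the barrier in electronic energy above the reactant at its lowest located minimum at ωB97M-V/def2-TZVP//B3LYP-D3(BJ)/def2-SVP in the gas phase by 2.1 kcal/mol, from 14.5 kcal/mol to 16.6 kcal/mol. With that gap in place, the Z-alkene path is favoured over the E-alkene path, of the paths computed. A second pair of barriers stands beside these: the barrier in electronic energy above the reactant at its lowest located minimum at B3LYP-D3(BJ)/def2-SVP in the gas phase on the E-alkene path, 16.6 kcal/mol, is higher than that on the Z-alkene path, 13.9 kcal/mol. For the products at the ends of the two paths, the reaction energy in electronic energy between the reactant and the product, each at its lowest located minimum at ωB97M-V/def2-TZVP//B3LYP-D3(BJ)/def2-SVP in the gas phase on the Z-alkene path, -47.4 kcal/mol, and that on the E-alkene path, -47.7 kcal/mol, are about the same.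

That leaves the charges, the one question still open. Look at the two carbons that H3 links at the saddle point. For the carbon it is moving to, the charge on C7 at the Z-alkene transition state, -0.12 e, is more positive than that at the E-alkene transition state, -0.17 e. For the carbon it is leaving, the charge on C3 at the Z-alkene transition state, -0.02 e, is more negative than that at the E-alkene transition state, 0.04 e. Does the charge on C3 at the transition state go along with the barrier here?

In this pair the lower barrier in electronic energy above the reactant at its lowest located minimum at ωB97M-V/def2-TZVP//B3LYP-D3(BJ)/def2-SVP in the gas phase goes with the more negative charge on C3 at the transition state.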